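The reactant `C1CC1/[CH:9]=[CH:8]/[O:5][CH2:1][CH:4]=[CH2:3]` is an ether. On one side of O5 sits an allyl group, made of the methylene C1, then C4, then the terminal methylene C3. On the other side sits a vinyl group, C8 next to the oxygen and C9 beyond it. C9 carries a cyclopropyl ring, a ring of three carbons that takes no part in the change.

Which bonds must change? The product `C1CC1[C@H:9]([CH2:3][CH:4]=[CH2:1])[CH:8]=[O:5]` gives the list. C9-C3 forms. O5-C1 breaks. C8-O5 rises to a double bond, which makes C8 the carbon of an aldehyde. C1-C4 rises to a double bond. C9-C8 drops to a single bond, and C4-C3 drops to a single bond. C9 becomes a stereocentre that bears the cyclopropyl ring, the aldehyde carbon and the new allyl chain. At the transition state the reacting atoms form a ring of six atoms, in the chair shape.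

What would one expect from the structures alone? The forecaster reasoned that six electrons move round one cycle, so the path should run smoothly in one stage with no intermediate. The forecaster judged that a chair of this kind should lie in the middle of the path, so the transition state was expected to be central. For the height of the climb, the forecaster started from its idea of the unsubstituted system. It reasoned that the cyclopropyl group on C9 could steady whatever positive or radical character builds up on that carbon, so the barrier should come out somewhat below the parent's. On the sequence, the forecaster argued that the lone pair on oxygen would readily build the carbonyl and leave an allyl-like fragment, so O5-C1 was expected to change before C9-C3.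

Two conventions are needed for the walk along the path. On energies, barriers are counted from the minimum at the reactant end of the path; unless something else is named they are given in electronic energy, in the gas phase, at B3LYP-D3(BJ)/def2-SVP. On bonding, by bond order is meant the Wiberg bond order in the IAO basis.

Where do the atoms stand near the start of the stretch? The two distances to watch are the gap between C9 and C3 and the ether bond from O5 to C1. In the calculation, 2% into the stretch of the path in which the bonds change, the electronic energy at B3LYP-D3(BJ)/def2-SVP in the gas phase stands at 11.2 kcal/mol above the minimum at the reactant end of the path; C9-C3 is 2.69 Å long (bond order 0.04), O5-C1 is 1.47 Å long (0.88).

The next thing to look at is the top of the profile, with the same two bonds. There, 40% into that stretch the energy stands at 24.5 kcal/mol; C9-C3 is 2.37 Å long (bond order 0.29), O5-C1 is 1.94 Å long (0.42).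

How high is the climb? The path's own level yields a barrier of 24.5 kcal/mol in electronic energy above the minimum at the reactant end of the path at B3LYP-D3(BJ)/def2-SVP in the gas phase. On the same geometries, the second level puts it at a barrier of 29.9 kcal/mol in electronic energy above the minimum at the reactant end of the path at ωB97M-V/def2-TZVP//B3LYP-D3(BJ)/def2-SVP in the gas phase. As to that height, the blind forecast of 25.0 kcal/mol for the barrier in electronic energy above the minimum at the reactant end of the path at B3LYP-D3(BJ)/def2-SVP in the gas phase was 0.5 kcal/mol too high, which counts as a hit.

Where does the transition state lie? The blind forecast that the transition state would be central holds: judged by how far the bond changes have come, the transition state is central.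

What of the profile's form from end to end? Here the forecast that the path would run in one stage holds: the path has a single stage.

The sequence of the two sigma bonds remains: the forecast that O5-C1 would change before C9-C3 along the path has the numbers leaning in its favour: they put O5-C1 ahead, though not by enough on every measure for a firm call.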